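Question: for the ring closure of `[CH2-:7][N+:2]#[C:4]C(C)(C)C` with `[CH:6]#[C:3]C(F)(F)F` to `CC(C)(C)C1=NCC=C1C(F)(F)F`, which bonds change, and how does the computed barrier depend on the level of theory?

Answer. Two bonds have to be made: C4-C3 forms and C7-C6 forms. In the labelled reaction, `CC(C)(C)[C:4]#[N+:2][CH2-:7].FC(F)(F)[C:3]#[CH:6]>>CC(C)(C)[C:4]1=[N:2][CH2:7][CH:6]=[C:3]1C(F)(F)F`, C4 is the carbon that carries the tert-butyl group and is drawn with a triple bond to N2. N2 bears the formal positive charge, and the methylene carbon C7 next to it bears the formal negative charge. In the alkyne, C3 carries the trifluoromethyl group and C6 carries the hydrogen atom. No bond is broken as drawn. The drawn triple bond C4-N2 drops to a double bond. The drawn triple bond C3-C6 drops to a double bond as well. The formal charges on N2 and C7 are gone in the product, and the tert-butyl and trifluoromethyl groups end up on neighbouring ring carbons, C4 and C3. At the saddle point the reacting atoms C4, N2, C7, C6 and C3 form a ring of five atoms.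

The saddle point and the minima on both sides of it were optimised at B3LYP-D3(BJ)/def2-SVP in the gas phase; every other level enters as a single point on those geometries. What is open then is this. How high is the barrier above the complex of the two partners? By how much does the number differ when another level is put on the same geometries? And how large is the reaction energy at each level?

A convention comes before any energy: what follows is electronic energy at B3LYP-D3(BJ)/def2-SVP in the gas phase wherever nothing else is named, with each barrier counted from the complex of the two partners.

The shifts are taken from the geometry's own level, one level at a time. The list opens with this one: going from B3LYP-D3(BJ)/def2-SVP to B3LYP/def2-SVP//B3LYP-D3(BJ)/def2-SVP, in electronic energy in the gas phase, raises the barrier, counted from the complex of the two partners, by 1.6 kcal/mol. For the second level, going from B3LYP-D3(BJ)/def2-SVP to B3LYP-D3(BJ)/def2-TZVP//B3LYP-D3(BJ)/def2-SVP, in electronic energy in the gas phase, moves the barrier, counted from the complex of the two partners, by 0.4 kcal/mol, which counts as about the same. For the next level by name, going from B3LYP-D3(BJ)/def2-SVP to PBE0-D3(BJ)/def2-SVP//B3LYP-D3(BJ)/def2-SVP, in electronic energy in the gas phase, moves the barrier, counted from the complex of the two partners, by 0.9 kcal/mol, which counts as about the same. For the remaining one, going from B3LYP-D3(BJ)/def2-SVP to ωB97X-D/def2-TZVP//B3LYP-D3(BJ)/def2-SVP, in electronic energy in the gas phase, raises the barrier, counted from the complex of the two partners, by 2.1 kcal/mol.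

Now the barriers themselves, in the same order of levels: on the geometries optimised at B3LYP-D3(BJ)/def2-SVP, the saddle point's and those of the minima on both sides, the barrier in electronic energy above the complex of the two partners in the gas phase comes to 2.7 kcal/mol at B3LYP-D3(BJ)/def2-SVP, 4.3 kcal/mol at B3LYP/def2-SVP, 3.1 kcal/mol at B3LYP-D3(BJ)/def2-TZVP, 1.7 kcal/mol at PBE0-D3(BJ)/def2-SVP and 4.8 kcal/mol at ωB97X-D/def2-TZVP.

The reaction energies stand apart from the barriers. The geometry's own level yields a -93.1 kcal/mol reaction energy in electronic energy between the minima at the two ends of the path at B3LYP-D3(BJ)/def2-SVP in the gas phase. The second entry is a -90.1 kcal/mol reaction energy in electronic energy between the minima at the two ends of the path at B3LYP/def2-SVP//B3LYP-D3(BJ)/def2-SVP in the gas phase. Next comes a -88.1 kcal/mol reaction energy in electronic energy between the minima at the two ends of the path at B3LYP-D3(BJ)/def2-TZVP//B3LYP-D3(BJ)/def2-SVP in the gas phase. Then there is a -104.2 kcal/mol reaction energy in electronic energy between the minima at the two ends of the path at PBE0-D3(BJ)/def2-SVP//B3LYP-D3(BJ)/def2-SVP in the gas phase. The list ends with a -97.1 kcal/mol reaction energy in electronic energy between the minima at the two ends of the path at ωB97X-D/def2-TZVP//B3LYP-D3(BJ)/def2-SVP in the gas phase.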